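Bonds to make, read from `CC[C:4](C)=[N+:5]=[N-:6].[CH2:1]=[CH2:8]>>CC[C@:4]1(C)[N:5]=[N:6][CH2:8][CH2:1]1`: C4-C1 and N6-C8 form, while C4-N5 and C1-C8 each drop to a single bond. The step drawn here, read from left to right, is a 1,3-dipolar cycloaddition of a diazo compound to an alkene.

The diazo compound is a four-carbon chain with the diazo group on its second carbon. C4 carries a methyl group and an ethyl group and bears no hydrogen. It is double-bonded to N5, which is double-bonded in turn to the terminal N6. N5 is drawn with a formal plus charge and N6 with a formal minus charge. The alkene is ethene: C1 and C8 are two methylene ends joined by a double bond, with four hydrogens and no substituent. As drawn, the two ends are identical, and the labels alone tell them apart: C1 goes to the carbon of the diazo compound, C8 to its terminal nitrogen. The methyl and ethyl groups on C4 stand outside the bond changes. At the saddle point the reacting atoms form a ring of five atoms, in the order C4, N5, N6, C8, C1.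

The product holds every atom of both partners. What is new in it is a five-membered ring of three carbons and two nitrogens. C4 now bears the methyl group, the ethyl group, N5 and C1, four different substituents, and it is drawn as a stereocentre of one handedness. C1 and C8 are ring methylene carbons, each with two hydrogens. N5 and N6 stand side by side in the ring, joined by a double bond as they are on the left of the arrow, and both are drawn neutral.

The geometries come from B3LYP-D3(BJ)/def2-SVP; the barriers, electronic energies in the gas phase, count from the separated molecules. The barrier of this step: 8.2 kcal/mol at B3LYP-D3(BJ)/def2-SVP; 11.2 kcal/mol at ωB97M-V/def2-TZVP; the move, +3.0 kcal/mol. Its class, 633 steps computed alike, has a median of +4.0 kcal/mol for that change, with eight of ten from +3.2 kcal/mol to +5.8 kcal/mol: this step lies under the lower end of that span. Add the class's median to a barrier at B3LYP-D3(BJ)/def2-SVP: in eight of ten or more of these steps the sum lay within 1.8 kcal/mol of the barrier at ωB97M-V/def2-TZVP; on a next step of the class allow for as much. Tried on this step: 12.2 kcal/mol expected, 11.2 kcal/mol found at ωB97M-V/def2-TZVP: off by 1.0 kcal/mol, inside the allowance.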